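Study notes, starting from the drawing: `F[C+:3]([CH:1]=[CH2:8])[C:2](c1ccccc1)=[CH2:9]>>F[C:3]1=[C:2](c2ccccc2)[CH2:9][CH2:8][CH+:1]1`. Fluorine sits on the cationic carbon C3, the middle of the chain. One neighbour of C3 is C1, doubly bonded to the methylene end C8. The other neighbour is C2, which carries the phenyl group and is doubly bonded to the methylene end C9. So both atoms that have to meet are bare methylene ends, with the phenyl group one atom away from C9 and the fluorine two atoms away from both ends.

As drawn, from left to right, this step is a 4 pi electrocyclic ring closure of a pentadienyl cation.

C8-C9 forms, C8-C1 drops to a single bond, C2-C9 drops to a single bond and C2-C3 rises to a double bond. The product is drawn with a five-membered ring, and the formal positive charge now stands on C1. A note for what comes next: by bond order is meant the Wiberg bond order in the IAO basis, by charge the IAO charge, at B3LYP-D3(BJ)/def2-SVP.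

What is open? How long is the new bond at the saddle point, how far has each bond moved there, and does anything happen to the charge on the methylene ends? The saddle point has a single imaginary frequency of 310i cm-1 and a C8-C9 distance of 2.40 Å at the transition state. The closed ring has a C8-C9 distance of 1.54 Å at the product end of the path.

Now the bond orders, where the saddle point carries a C8-C9 bond order of 0.31 at the transition state. C8-C9 has made 25% of its change in bond order. The other bonds stand at a C8-C1 bond order of 1.50, a C2-C9 bond order of 1.43 and a C1-C3 bond order of 1.37. The saddle point is early. Along the path the bonds change in one stage.

On to the methylene ends. The path opens with C8 with a charge of -0.12 e at the reactant end of the path and C9 with a charge of -0.15 e. The saddle point has C8 with a charge of -0.14 e at the transition state and C9 with a charge of -0.17 e.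

How high is the climb? The level is ωB97M-V/def2-TZVP//B3LYP-D3(BJ)/def2-SVP in the gas phase and the energies are given in electronic energy, unless something else is named; a barrier is counted from the reactant at its lowest located minimum. The calculation gives a barrier in electronic energy above the reactant at its lowest located minimum at ωB97M-V/def2-TZVP//B3LYP-D3(BJ)/def2-SVP in the gas phase that comes to 10.1 kcal/mol.

What does a polar continuum do to that climb? Going from the gas phase to the SMD (solvation model based on density) continuum model of acetonitrile at B3LYP-D3(BJ)/def2-SVP, in electronic energy, lowers the barrier, counted from the reactant at its lowest located minimum, by 2.3 kcal/mol.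

And where does the step end? The computed end point is a reaction energy in electronic energy between the separate, relaxed molecules of the two sides at ωB97M-V/def2-TZVP//B3LYP-D3(BJ)/def2-SVP in the gas phase that comes to -29.8 kcal/mol.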